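`CCC[N+:1]#[C-:5].Cl[c:11]1[n:9][n:2][c:3](Cl)[n:8][n:6]1`

The isocyanide end is simple: C5 is the terminal carbon, bonded only to N1, and N1 carries the propyl chain. The partner is a six-membered ring of two carbons and four nitrogens. C3 and C11 each bear a chlorine, C3 stands between N2 and N8, and C11 stands between N9 and N6. The reaction as drawn is `CCC[N+:1]#[C-:5].Cl[c:11]1[n:9][n:2][c:3](Cl)[n:8][n:6]1>>CCC[N:1]=[C:5]1[C@@:11]2(Cl)[N:9]=[N:2][C@:3]1(Cl)[N:8]=[N:6]2`.

As drawn, from left to right, this step is a [4+1] cycloaddition of an isocyanide to a 1,2,4,5-tetrazine.

Two bonds form, C5-C11 and C5-C3, so the single carbon C5 bridges the two ring carbons that bear chlorine, and its triple bond to N1 drops to a double bond. In the drawn product, N6-N8 and N2-N9 are double bonds. How high is the barrier on the way there, and from which starting point is it counted?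

Here the level is ωB97M-V/def2-TZVP//B3LYP-D3(BJ)/def2-SVP in the gas phase, energies are told in electronic energy and a barrier is measured from the separated molecules, save where something else is named. The calculation finds a barrier that comes to 13.0 kcal/mol above the separated molecules, in electronic energy at ωB97M-V/def2-TZVP//B3LYP-D3(BJ)/def2-SVP in the gas phase. The two partners also form a complex at the reactant end of the path, and this minimum is a starting point of its own. The same saddle point has a barrier that comes to 19.6 kcal/mol above the complex of the two partners, in electronic energy at ωB97M-V/def2-TZVP//B3LYP-D3(BJ)/def2-SVP in the gas phase. These are two counts of one saddle point, each with its own zero.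

The two zeros can also be compared at the method used for the geometries. Counted from the complex of the two partners the barrier in electronic energy at B3LYP-D3(BJ)/def2-SVP in the gas phase is 9.5 kcal/mol higher than counted from the separated molecules. The depth of the complex is no sharp number here: in a double-zeta basis close partners borrow each other's basis functions, and that lowers both the complex and the transition state by a few kcal/mol against the separated molecules.

What happens to the count when the structures stay put and only the method of the energy changes? With the saddle point and the minima on both sides kept as optimised at B3LYP-D3(BJ)/def2-SVP, the barrier in electronic energy above the separated molecules in the gas phase comes to 8.4 kcal/mol at B3LYP-D3(BJ)/def2-SVP, 7.1 kcal/mol at B3LYP-D3(BJ)/6-31G(d), 12.3 kcal/mol at B3LYP-D3(BJ)/def2-TZVP, 11.4 kcal/mol at ωB97X-D/6-311+G(d,p) and 13.0 kcal/mol at ωB97M-V/def2-TZVP. Each of these values can be read against the starting method. Going from B3LYP-D3(BJ)/def2-SVP to B3LYP-D3(BJ)/6-31G(d)//B3LYP-D3(BJ)/def2-SVP, in electronic energy in the gas phase, lowers the barrier, counted from the separated molecules, by 1.3 kcal/mol, and going from B3LYP-D3(BJ)/def2-SVP to B3LYP-D3(BJ)/def2-TZVP//B3LYP-D3(BJ)/def2-SVP, in electronic energy in the gas phase, raises the barrier, counted from the separated molecules, by 3.9 kcal/mol. Likewise, going from B3LYP-D3(BJ)/def2-SVP to ωB97X-D/6-311+G(d,p)//B3LYP-D3(BJ)/def2-SVP, in electronic energy in the gas phase, raises the barrier, counted from the separated molecules, by 3.0 kcal/mol.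

The surroundings come last. At B3LYP-D3(BJ)/def2-SVP, in electronic energy, a conductor-like polarizable continuum model of acetonitrile in place of the gas phase moves the barrier, counted from the separated molecules, by 0.6 kcal/mol: the two values count as about the same, and at B3LYP-D3(BJ)/def2-SVP, in electronic energy, a conductor-like polarizable continuum model of toluene in place of the gas phase moves the barrier, counted from the separated molecules, by 0.4 kcal/mol: the two values count as about the same. At B3LYP-D3(BJ)/def2-SVP, in electronic energy, the SMD (solvation model based on density) continuum model of acetonitrile in place of the gas phase raises the barrier, counted from the separated molecules, by 1.6 kcal/mol, and at B3LYP-D3(BJ)/def2-SVP, in electronic energy, the SMD (solvation model based on density) continuum model of toluene in place of the gas phase raises the barrier, counted from the separated molecules, by 1.9 kcal/mol.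

Where does the step lead? The path ends with a 6.2 kcal/mol reaction energy between the minima at the two ends of the path, in electronic energy at B3LYP-D3(BJ)/def2-SVP in the gas phase. The calculation also gives a 5.1 kcal/mol reaction energy between the minima at the two ends of the path, in electronic energy at ωB97M-V/def2-TZVP//B3LYP-D3(BJ)/def2-SVP in the gas phase.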